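Which bonds must be made and which lost between the labelled atoms in `[CH:3]#[N+:9][CH2-:1].COC[CH:6]=[CH2:4]>>COC[C@H:6]1[CH:3]=[N:9][CH2:1][CH2:4]1`? The step drawn here, read from left to right, is a 1,3-dipolar cycloaddition of a nitrile ylide to an alkene. C3-C6 and C1-C4 are the two bonds to make. C6-C4 drops to a single bond. The nitrile ylide `[CH:3]#[N+:9][CH2-:1]` has a triple bond between the methine carbon C3 and the nitrogen N9, which carries the formal positive charge, and N9 is joined to C1, a methylene end with the formal negative charge. In the product that carbon-nitrogen link is a double bond, and both formal charges are gone. The other reactant, `[CH2:4]=[CH:6]COC`, is allyl methyl ether: C4 is its methylene end, and C6 is the alkene carbon bearing the methoxymethyl group and one hydrogen. The product `COC[C@H:6]1[CH:3]=[N:9][CH2:1][CH2:4]1` has a five-membered ring with one nitrogen in it. C6 is a stereocentre as drawn, with hydrogen, the methoxymethyl group, C3 and C4 around it. The geometries come from B3LYP-D3(BJ)/def2-SVP and stay the same at both levels; reaction energies are differences between the separate, relaxed molecules of the two sides; the comparison is of electronic energies in the gas phase. At B3LYP-D3(BJ)/def2-SVP this step's reaction energy is -72.0 kcal/mol; at ωB97M-V/def2-TZVP it is -77.3 kcal/mol; the shift is -5.3 kcal/mol. Among the 262 steps counted for this class, the median shift is -6.6 kcal/mol, with eight of ten between -7.9 kcal/mol and -5.8 kcal/mol; among those counted, this step lies over that span. On a further step of the class, take 6.6 kcal/mol off the value at B3LYP-D3(BJ)/def2-SVP, and the result estimates its reaction energy at ωB97M-V/def2-TZVP, usually to within 1.3 kcal/mol, that span's farthest reach from its median; what the margin covers is the shift's spread among the counted steps, not the error of either level. For this step the rule yields -72.0 kcal/mol less 6.6 kcal/mol, that is -78.6 kcal/mol; the calculation at ωB97M-V/def2-TZVP has -77.3 kcal/mol; the difference, 1.3 kcal/mol, is inside the margin; since the margin is the span's longer side, a step beyond the end nearer the median can still lie inside it.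

How often such an estimate holds was counted on some computed cases of the class; for further cases it may hold less often.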